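Make-and-break list for `COC(=O)[N-:5][N+:6](C)=[CH2:7].[CH:9]#[CH:8]>>COC(=O)[N:5]1[N:6](C)[CH2:7][CH:9]=[CH:8]1`: C7-C9 and N5-C8 form, and no bond breaks outright. The step drawn here, read from left to right, is a 1,3-dipolar cycloaddition of an azomethine imine to an alkyne. Along the way, C7-N6 drops to a single bond and C9-C8 drops to a double bond.

The azomethine imine is a three-atom chain: N5 carries the formal negative charge, N6 carries the formal positive charge, and C7 is a methylene end double-bonded to N6. N5 also bears a methoxycarbonyl group, attached through its carbonyl carbon, and N6 bears a methyl group. The alkyne is ethyne itself, with one hydrogen on each of C8 and C9 and no other substituent.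

The product is a neutral five-membered ring with N5 and N6 as neighbours. C7 is a ring methylene between N6 and C9, while C8 and C9 are the two alkene carbons, each with one hydrogen. N5 has three bonds in the product, to N6, to C8 and to the carbonyl carbon, and N6 has three, to N5, to C7 and to its methyl group.

The zero of every barrier is the separated molecules; nothing was optimised in a solvent model: the gas-phase geometries are kept, and the energy in such a model is computed on them as they are; every barrier here is an electronic energy at B3LYP-D3(BJ)/def2-SVP. This step has a barrier of 5.9 kcal/mol in a conductor-like polarizable continuum model of acetonitrile and one of 4.6 kcal/mol in the SMD (solvation model based on density) continuum model of acetonitrile: the change of model shifts the barrier by -1.3 kcal/mol. With 207 steps of this class counted, the median shift of the barrier is -0.7 kcal/mol; eight of ten lie between -1.3 kcal/mol and -0.3 kcal/mol; this step is one of the counted; it lies at the lower edge of that span. Where a further step of this class comes in, the class's rule gives that step's barrier in the SMD model of acetonitrile as the one in the conductor-like model of acetonitrile less 0.7 kcal/mol, plus or minus 0.6 kcal/mol, the farthest that the span runs from its median; the margin is as wide as the shift scatters in the class and says nothing of a model's accuracy; at 0.6 kcal/mol the margin is over half of the median's 0.7 kcal/mol: the rule says which way the barrier shifts rather than how far. Carried out on this step, the rule gives 5.9 kcal/mol less 0.7 kcal/mol, that is 5.2 kcal/mol; computed in the SMD model of acetonitrile, the barrier is 4.6 kcal/mol, and that leaves 0.6 kcal/mol, inside the margin; had nothing been taken off, 1.3 kcal/mol would lie between the two.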